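`[CH:9]#[CH:6].COC(OC)[S:3][OH:1]>>COC(OC)[S@@:3]([CH:6]=[CH2:9])=[O:1]`

`[CH:9]#[CH:6].C1CC([S:3][OH:1])C1>>C1CC([S@:3]([CH:6]=[CH2:9])=[O:1])C1`

One class holds both reactions shown: taken from left to right as drawn, either one is a syn addition of a sulfenic acid to an alkyne over five centres, giving the vinyl sulfoxide.

The single change between the two reactions lies on S3: the dimethoxymethyl member has a dimethoxymethyl group there, a carbon bearing two methoxy groups, and the cyclobutyl member has a cyclobutyl group, a four-membered carbon ring attached through one ring carbon. On the left-hand side of each reaction stand two molecules: ethyne, with C6 and C9 joined by a triple bond, and a sulfenic acid, whose S3 carries O1 and whose O1 carries H1. On the right-hand side stands one molecule, a vinyl sulfoxide. The new bonds on that side are C9-H1 and C6-S3; the O1-H1 bond is lost. C9-C6 is a double bond there, and the sulfur-oxygen bond is drawn double. In both members and on both sides, the changed group sits directly on S3, an atom whose bonds change.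

Reaction energies are ranked with their signs, the more negative being the lower, and not ranked at 1.0 kcal/mol or less apart; the structures of reactants and products were optimised once, at B3LYP-D3(BJ)/def2-SVP, and both levels use them; what is compared throughout is the electronic reaction energy in the gas phase; both reaction energies are defined alike: the difference between the separate, relaxed molecules of the two sides, with the left-hand side subtracted.

Taken at B3LYP-D3(BJ)/def2-SVP, the reaction energy is -28.1 kcal/mol in the dimethoxymethyl member's case and -29.4 kcal/mol in the cyclobutyl member's; the two differ by 1.3 kcal/mol, with the cyclobutyl member the lower.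

The dimethoxymethyl member has a reaction energy of -34.1 kcal/mol at B3LYP-D3(BJ)/def2-TZVP, the cyclobutyl member one of -35.2 kcal/mol; the difference comes to 1.1 kcal/mol, and the lower value belongs to the cyclobutyl member.

Run the cyclobutyl member's reaction forwards and the dimethoxymethyl member's backwards, on paper: the energy of that exchange is the cyclobutyl member's reaction energy less the dimethoxymethyl member's.

Putting B3LYP-D3(BJ)/def2-TZVP in place of B3LYP-D3(BJ)/def2-SVP shifts the dimethoxymethyl member's reaction energy by -6.0 kcal/mol and the cyclobutyl member's by -5.8 kcal/mol; with its sign, the difference is -1.3 kcal/mol before and -1.1 kcal/mol after the change, 0.2 kcal/mol apart.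

In this class, where 217 pairs of 172 reactions are counted, one reaction energy shifts by 5.9 kcal/mol and a pair's difference by 0.4 kcal/mol (median sizes); in eight pairs out of ten the difference changes by 1.2 kcal/mol at most; a lower member is named at B3LYP-D3(BJ)/def2-SVP in 144 pairs; at B3LYP-D3(BJ)/def2-TZVP that member stays lower in 120, gives way in none, and the call is too close in 24; this pair was itself counted.

For a pair of the class that was not counted, take the difference as it stands at B3LYP-D3(BJ)/def2-SVP and use that value at B3LYP-D3(BJ)/def2-TZVP: eight pairs out of ten stay within 1.2 kcal/mol; of the 144 ranked pairs the ranking survives in 120; for a single reaction energy the median shift is 5.9 kcal/mol, two times the difference's 0.4 kcal/mol or more; what is measured is the change of level, not the error of either level.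

This pair's own difference changes by 0.2 kcal/mol between the two settings, within the rule's 1.2 kcal/mol; the cyclobutyl member stays the lower member, at B3LYP-D3(BJ)/def2-SVP and at B3LYP-D3(BJ)/def2-TZVP.

How often such an estimate holds was counted on some computed cases of the class; for further cases it may hold less often.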